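One bond has to be made and one has to be broken in `COc1cccc([C:6](=O)[O:7]/[CH:4]=[N:9]/C)c1>>COc1cccc([C:6](=O)[N:9](C)[CH:4]=[O:7])c1`: N9-C6 forms and O7-C6 breaks. The step drawn here, read from left to right, is a Mumm rearrangement. Reactant and product are isomers, with no atom gained or lost. The reactant carries a benzene ring with two substituents in a meta relation: a methoxy group and the carbonyl carbon C6. C6 is doubly bonded to an oxygen atom that bears no label, as none of its bonds changes, and singly bonded to O7. O7 is the bridging atom of the reactant, linking C6 to C4. C4 bears one hydrogen, its single bond to O7 and a double bond to N9. N9 bears a methyl group and has no bond to C6 in the reactant. As drawn, C6 and N9 are the two ends of a four-atom chain that runs through O7 and C4. The benzoyl unit is therefore attached at O7 on the left of the arrow and at N9 on the right. Two further bonds change their order in the same step: C4-O7 rises to a double bond and C4-N9 drops to a single bond. None of the bonds that change lies in the benzene ring, at the methoxy group or at the methyl group on N9. The product is an imide: N9 now bears three carbon substituents, namely C6, the methyl group and C4, and C4 is a formyl carbon with O7 as its new carbonyl oxygen. Counted from the reactant at its lowest located minimum: electronic energies, gas phase, geometries from B3LYP-D3(BJ)/def2-SVP throughout. This step's barrier is 23.4 kcal/mol at B3LYP-D3(BJ)/def2-SVP and 22.8 kcal/mol at B3LYP-D3(BJ)/def2-TZVP: it moves by -0.6 kcal/mol. Of its class 110 steps are computed alike: for them that move has a median of -0.1 kcal/mol, and eight of ten lie between -0.6 kcal/mol and +0.5 kcal/mol: this step lies at the lower edge of that span. A small median move, -0.1 kcal/mol: what counts on a next step of this class computed alike is the allowance, 0.6 kcal/mol around the barrier at B3LYP-D3(BJ)/def2-SVP with the median added: it held in eight of ten or more of these steps. For this step too the sum came within the allowance: 23.3 kcal/mol, 0.5 kcal/mol from its barrier at B3LYP-D3(BJ)/def2-TZVP; with nothing added the two barriers lie 0.6 kcal/mol apart; this step is one of the 110 steps counted.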